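`C/[N+:6]([O-:4])=[CH:5]/c1cccs1.N#CC[C:8]#[CH:9]`

Five atoms make up the ring in which the bonds change, O4, N6 and C5 of the one partner and C8 and C9 of the other, and the reaction as drawn shows them: `C/[N+:6]([O-:4])=[CH:5]/c1cccs1.N#CC[C:8]#[CH:9]>>C[N:6]1[O:4][CH:9]=[C:8](CC#N)[C@H:5]1c1cccs1`. Two new bonds are drawn, C5-C8 and O4-C9. C5-N6 drops to a single bond. The triple bond C8-C9 of the alkyne stands as a double bond in the product. The step drawn here, read from left to right, is a 1,3-dipolar cycloaddition of a nitrone to an alkyne.

What has to be known before anyone can quote the barrier of this step? Which kind of energy does the number belong to? How far does it move when one kind takes the place of another? The terms come first: the level is ωB97M-V/def2-TZVP//B3LYP-D3(BJ)/def2-SVP in the gas phase, the energies are given in electronic energy and a barrier is counted from the complex of the two partners, unless something else is named. On those terms the saddle point has a barrier of 22.8 kcal/mol above the complex of the two partners, in electronic energy at ωB97M-V/def2-TZVP//B3LYP-D3(BJ)/def2-SVP in the gas phase.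

The vibrations are the next thing to ask about: what does their zero-point energy do to the number? With it included, the saddle point has a barrier of 23.0 kcal/mol above the complex of the two partners, in electronic energy with zero-point energy at ωB97M-V/def2-TZVP//B3LYP-D3(BJ)/def2-SVP in the gas phase. The barrier, counted from the complex of the two partners, moves by 0.2 kcal/mol when electronic energy with zero-point energy takes the place of electronic energy at B3LYP-D3(BJ)/def2-SVP in the gas phase: the two values count as about the same.

Enthalpy comes next, and the question stays the same: how high does the saddle point stand now? The calculation gives a barrier of 22.0 kcal/mol above the complex of the two partners, in enthalpy at ωB97M-V/def2-TZVP//B3LYP-D3(BJ)/def2-SVP in the gas phase. The barrier, counted from the complex of the two partners, moves by 0.8 kcal/mol when enthalpy takes the place of electronic energy at B3LYP-D3(BJ)/def2-SVP in the gas phase: the two values count as about the same.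

Then the free energy, with every vibration treated as harmonic: what does a sceptic have to write down now? The saddle point has a barrier of 24.5 kcal/mol above the complex of the two partners, in free energy (harmonic, 1 atm) at ωB97M-V/def2-TZVP//B3LYP-D3(BJ)/def2-SVP in the gas phase. The barrier, counted from the complex of the two partners, rises by 1.7 kcal/mol when free energy (harmonic, 1 atm) takes the place of electronic energy at B3LYP-D3(BJ)/def2-SVP in the gas phase.

One further choice lies inside the free energy, the handling of the soft vibrations. The treatment of low modes after Grimme gives each vibration an entropy between that of a harmonic oscillator and that of a free rotor, the softer the vibration the closer to the rotor, while zero-point energy and enthalpy stay harmonic. Applied to this saddle point, it brings a barrier of 24.1 kcal/mol above the complex of the two partners, in free energy (low modes after Grimme, 1 atm) at ωB97M-V/def2-TZVP//B3LYP-D3(BJ)/def2-SVP in the gas phase. The barrier, counted from the complex of the two partners, rises by 1.3 kcal/mol when free energy (low modes after Grimme, 1 atm) takes the place of electronic energy at B3LYP-D3(BJ)/def2-SVP in the gas phase.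

One question about the free energy remains: what happens when a concentration standard replaces the pressure standard? The harmonic treatment then brings a barrier of 24.5 kcal/mol above the complex of the two partners, in free energy (harmonic, 1 M) at ωB97M-V/def2-TZVP//B3LYP-D3(BJ)/def2-SVP in the gas phase. The treatment of the soft vibrations brings a barrier of 24.1 kcal/mol above the complex of the two partners, in free energy (low modes after Grimme, 1 M) at ωB97M-V/def2-TZVP//B3LYP-D3(BJ)/def2-SVP in the gas phase.

And where does the step lead, once the saddle point is passed? The step shows a reaction energy of -34.6 kcal/mol between the minima at the two ends of the path, in electronic energy at B3LYP-D3(BJ)/def2-SVP in the gas phase. The same step carries a reaction energy of -38.6 kcal/mol between the minima at the two ends of the path, in electronic energy at ωB97M-V/def2-TZVP//B3LYP-D3(BJ)/def2-SVP in the gas phase.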